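How high is the barrier for this step? Turn to the drawing: `C#CC[C@H]1C[C@H](n2cccc2[C:4](C)=[O:1])C(=O)O1.[RuH:6]1<-2<-3<-4<-5<-6(<-[c]7(C(C)C)[cH]2[cH]6[c]5([cH]4[cH]37)C)<-[NH:3](CC[O]1)C>>C#CC[C@H]1C[C@H](n2cccc2[C@@H:4](C)[OH:1])C(=O)O1.[Ru:6]<-1<-2<-3<-4<-56([O]CC[N:3]6C)<-[cH]6[c]1(C)[cH]5[cH]4[c]2([cH]36)C(C)C`. The neural network potential OrbMol v2 supplied both energies and geometries. In the starting complex Ru6 bears cymene and an amino alkoxide. You will find the hydride H6 on Ru6 and H3 on N3, which also carries a methyl group. The acceptor is the ketone O1-C4, attached to a pyrrole ring; the pyrrole nitrogen bears a lactone ring with a propargyl group. What kind of step is this? The step is a transfer of two hydrogens, one from ruthenium and one from nitrogen, to a carbonyl group. Which bonds change? As the drawing has it, C4-H6 and O1-H3 form, and Ru6-H6 and N3-H3 break. The other steps of the cycle were not calculated. At the start and at the end the two molecules make up one complex.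

The forecaster was given the structures, the type of step, the method and a remark on the start, and no number. The forecaster read the start as a saturated hydride whose protic N3-H3 stood beside hydridic H6, and it judged that pair suited to a concerted outer-sphere delivery, with no need for the ketone to touch the metal. It reasoned that the electron-rich arene and the alkoxide made H6 strongly hydridic, while the pyrrole nitrogen, pushing density towards O1, left C4 a weak electrophile. That same density, it judged, made O1 a good acceptor for H3, which deepened the starting minimum and raised the barrier counted from it. It expected the hydride to lead, with H3 lagging behind. It reasoned that the step ran mildly uphill, giving up the pyrrole-carbonyl conjugation and the saturated metal hydride, with donation from N3 and a new hydrogen bond recovering much of the cost. From an uphill step it inferred a somewhat late saddle point, with the hydride still well stretched from carbon C4 and only a little drawn away from Ru6.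

Now you can turn to the calculation. OrbMol v2 aims to copy ωB97M-V/def2-TZVPD, and a small network taught at this level on like steps corrected the electronic energies. Zero-point energy is missing from the electronic energies, and a hydrogen moves in this step. Gas-phase electronic energy is meant, measured from the starting minimum. The climb takes a barrier that comes to 18.2 kcal/mol. The start is one located arrangement of the partners, in one conformer, which need not be the lowest. The guess of 11.0 kcal/mol for the barrier turned out 7.2 kcal/mol too low. The end lies 5.2 kcal/mol above the start. The profile also carries a barrier that comes to 13.0 kcal/mol for the way back. For end minus start the guess stood at 5.0 kcal/mol, 0.2 kcal/mol too low.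

What does the transition state look like? At the saddle point the hydride lies nearer to carbon than to the metal but still bridges both, and the proton is on the move. C4-H6 stands at 1.22 Å in the transition state. The guess for C4-H6 at the saddle point, 1.50 Å, turned out 0.28 Å too long. Ru6-H6 comes to 1.98 Å in the transition state. The forecast of 1.75 Å for Ru6-H6 at the transition state turned out 0.23 Å too short. On the proton side, N3-H3 is 1.15 Å at the saddle, and O1-H3 measures 1.39 Å in the transition structure. O1-C4 is 1.33 Å at the transition state, and Ru6-N3 reads 2.11 Å at the transition state. The angle Ru6-H6-C4 measures 146° at the saddle, and the angle N3-H3-O1 measures 166° at the transition state. No bond lengths are given for the start and the end, as too few were checked. Is one saddle point the whole story? A stop on the way, at an ion pair in which only the hydride has moved, is not ruled out by this method, and it would mean a second saddle point.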